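Start with what the drawing gives: `CO[C:9](=[CH2:2])[O:1][CH2:6][C:5](C(=O)N(C)C)=[CH2:4]>>CO[C:9]([CH2:2][CH2:4][C:5](C(=O)N(C)C)=[CH2:6])=[O:1]`. The methoxy group sits on C9, and O1 links C9 to the allyl part through C6. C5 stands between C4 and C6 and carries the dimethylcarbamoyl group. The partner reactant, `[CH2:2]=[C:9](OC)[O:1][CH2:6][C:5](=[CH2:4])C(F)F`, is the same molecule with a difluoromethyl group on C5. That one change sits on no atom of the two bonds that are made or broken, but it is right next to both: C4 on one side, C6 on the other.

Reading across the arrow, C2-C4 forms and O1-C6 breaks. C9-O1 and C6-C5 rise to double bonds, while C2-C9 and C5-C4 drop to single bonds.

The forecaster reasoned that C2 would attack C4 as a nucleophile. It expected negative character to develop on C5 in the dimethylcarbamoyl member, and that the carbonyl would delocalize it. The forecaster thought the difluoromethyl group could not delocalize charge at C5. It expected only a modest net effect from that group. The forecaster concluded that the dimethylcarbamoyl member would have the lower barrier, and it guessed the width of the gap.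

Unless something else is named, an energy here is an electronic energy at ωB97M-V/def2-TZVP on geometries from B3LYP-D3(BJ)/def2-SVP in the gas phase, and a barrier is counted from the reactant at its lowest located minimum. On the order of the two barriers, the blind forecast that the dimethylcarbamoyl member would have the lower barrier holds: the barrier in electronic energy above the reactant at its lowest located minimum at ωB97M-V/def2-TZVP//B3LYP-D3(BJ)/def2-SVP in the gas phase for the difluoromethyl member, 23.4 kcal/mol, is higher than that for the dimethylcarbamoyl member, 21.8 kcal/mol. The blind forecast of 2.5 kcal/mol for the gap by which the dimethylcarbamoyl member would lie below the other, both barriers taken in electronic energy above the reactant at its lowest located minimum at ωB97M-V/def2-TZVP//B3LYP-D3(BJ)/def2-SVP in the gas phase, came out 0.9 kcal/mol too large, which counts as a hit. For the one change on C5, the barrier in electronic energy above the reactant at its lowest located minimum at ωB97M-V/def2-TZVP//B3LYP-D3(BJ)/def2-SVP in the gas phase of the difluoromethyl member lies 1.6 kcal/mol above that of the dimethylcarbamoyl member.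

Now the transition states, each with a ring of six reacting atoms in a chair. By bond order is meant the Wiberg bond order in the IAO basis, at B3LYP-D3(BJ)/def2-SVP. The group on C5 stands next to C4, and the questions open with C2-C4; then comes O1-C6, at the neighbouring C6. The two members are about the same in the mean share of their change in bond order that the two forming and breaking bonds have made, the share of its change in bond order that C2-C4 has made and the share of its change in bond order that O1-C6 has made, all at the transition state. O1-C6 and C2-C4 are about equally far along at the transition state of the dimethylcarbamoyl member.

How evenly do the two bonds change? The calculation has a synchronicity of 0.94 at the transition state of the dimethylcarbamoyl member and a synchronicity of 0.89 at the transition state of the difluoromethyl member. As for the place of the saddle point on the path, the transition state is early in both members.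

The step ends in a methyl ester, drawn here for the amide partner as `C=C(CCC(=O)OC)C(=O)N(C)C`. For the energy of the whole step, the reaction energy in electronic energy between the separate, relaxed molecules of the two sides at ωB97M-V/def2-TZVP//B3LYP-D3(BJ)/def2-SVP in the gas phase for the difluoromethyl member, -37.2 kcal/mol, is higher than that for the dimethylcarbamoyl member, -39.1 kcal/mol. A second pair of barriers closes the account: the barrier in electronic energy above the reactant at its lowest located minimum at B3LYP-D3(BJ)/def2-SVP in the gas phase for the dimethylcarbamoyl member, 18.0 kcal/mol, is lower than that for the difluoromethyl member, 19.3 kcal/mol.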